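`O=[C:6]=[C:7](F)F.CC(C)(C)[C:9]#[CH:8]>>CC(C)(C)[C:9]1=[CH:8][C:6](=O)[C:7]1(F)F`

`O=[C:6]=[C:7](F)F.Cl[C:9]#[CH:8]>>O=[C:6]1[C:7](F)(F)[C:9](Cl)=[CH:8]1`

The two reactions shown share their class: either one, taken from left to right as drawn, is a [2+2] cycloaddition of a ketene with an alkyne to a cyclobutenone.

One swap separates the two: the group on C9 is a tert-butyl group in the tert-butyl member and a chlorine atom in the chloro member. Left-hand side of each: two separate molecules. One is the ketene, with C6 double-bonded to oxygen and to C7, and two fluorines on C7. The other is the alkyne, with C8 triple-bonded to C9, a hydrogen on C8 and the varied group on C9. Right-hand side of each: a single molecule, a four-membered ring made of C6, C7, C9 and C8. Same bond changes in both members, so I note them once. Two bonds form: C7-C9 is a new bond, and C6-C8 is a new bond. C7-C6 drops to a single bond, and C8-C9 drops to a double bond. No pair of atoms bonded on the left-hand side is left unbonded on the right. Position of the varied group: directly on C9, an atom whose bonds change, on both sides. On the left-hand side C9 is an alkyne carbon; on the right-hand side it is a ring carbon, bonded to C7 and double-bonded to C8.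

For both members the reaction energy is taken between the separate, relaxed molecules of the two sides, right-hand side less left-hand side; reaction energies are ranked with their signs, the more negative being the lower, and not ranked at 1.0 kcal/mol or less apart; what is compared throughout is the reaction energy at B3LYP-D3(BJ)/def2-SVP in the gas phase; the same structures, optimised at B3LYP-D3(BJ)/def2-SVP, are used for both kinds of energy, and the harmonic frequencies come from that level; each free energy is that of ideal gases at 1 atm and 298.15 K; a product that is one molecule has less free motion than the two reactants had, and only the free energy counts that loss of entropy.

For the reaction energy in electronic energy the calculation returns -76.2 kcal/mol for the tert-butyl member and -78.0 kcal/mol for the chloro member: a difference of 1.8 kcal/mol, and the chloro member lies lower.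

The tert-butyl member has a reaction energy of -59.6 kcal/mol in free energy, the chloro member one of -62.4 kcal/mol; the chloro member's reaction energy is the lower of the two, by 2.8 kcal/mol.

On paper, the chloro member's reaction forwards and the tert-butyl member's backwards add up to an exchange, whose energy is the chloro member's reaction energy less the tert-butyl member's.

The tert-butyl member's reaction energy shifts by +16.6 kcal/mol between electronic energy and free energy; the chloro member's shifts by +15.6 kcal/mol; the difference reads -1.8 kcal/mol in electronic energy and -2.8 kcal/mol in free energy and so changes by 1.0 kcal/mol.

For 83 counted pairs from 74 reactions of the class, signs aside, the median is 15.9 kcal/mol for a reaction energy's shift and 0.7 kcal/mol for a difference's change, and 1.4 kcal/mol bounds the change in eight pairs out of ten; ranking is possible in electronic energy for 77 pairs: in free energy the ranking comes out the same in 70, opposite in none, too close to call in 7; the pairs counted for the class include this pair.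

If a further pair from the class is to be judged, estimate the difference in free energy by the one in electronic energy; eight times out of ten the two lie within 1.4 kcal/mol; the lower member stays the lower in 70 of 77 pairs that can be ranked; single reaction energies are shifted at least twice as much, 15.9 kcal/mol against 0.7 kcal/mol in the median; the 1.4 kcal/mol reflects how the differences scatter, not how accurate the harmonic treatment is.

For this pair the rule is off by 1.0 kcal/mol, a miss within the 1.4 kcal/mol that covers eight pairs in ten; in electronic energy as in free energy, the lower reaction energy belongs to the chloro member.

How often such an estimate holds was counted on some computed cases of the class; for further cases it may hold less often.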